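In `C[Si](C)(C)C[C:6]#[C:7][C@H:2](C)[O:3][S:1]C>>C[Si](C)(C)C[C:6]([S@:1](C)=[O:3])=[C:7]=[CH:2]C`, the reactant carries a trimethylsilylmethyl group on the alkyne carbon C6, a methyl group and a hydrogen on C2, and a methyl group on the sulfur S1. The step drawn here, read from left to right, is a [2,3]-sigmatropic rearrangement of a propargylic sulfenate to an allenyl sulfoxide. The reactant is an open chain: the alkyne C6-C7 is joined through C7 to the stereocentre C2, and O3 links C2 to the divalent sulfur S1. One bond forms, C6-S1, and one breaks, C2-O3. At the saddle point the atoms C6, C7, C2, O3 and S1 form a ring of five atoms. C7-C2 rises to a double bond, O3-S1 rises to a double bond, and the triple bond C6-C7 becomes a double bond. The new allene has C6 bearing the trimethylsilylmethyl group and the sulfur, and C2 bearing the hydrogen and the methyl group. S1, now a stereocentre, bears its methyl group and the doubly bonded O3. Barriers from the reactant at its lowest located minimum, in electronic energy, in the gas phase, on geometries optimised at B3LYP-D3(BJ)/def2-SVP. +1.9 kcal/mol: by so much this step's barrier moves from B3LYP-D3(BJ)/def2-SVP, 22.8 kcal/mol, to ωB97M-V/def2-TZVP, 24.7 kcal/mol. In its class 138 steps are computed alike, median move +1.5 kcal/mol; between -0.5 kcal/mol and +4.0 kcal/mol fall eight of ten moves: this step lies inside that span. The median move of the class, +1.5 kcal/mol, falls short of the allowance in size, so the allowance weighs more; the barrier at ωB97M-V/def2-TZVP of a next step computed alike is estimated by its barrier at B3LYP-D3(BJ)/def2-SVP with the class's median added, give or take 2.5 kcal/mol: no fewer than eight of ten counted steps lay within the allowance. This step's own two misses: 1.9 kcal/mol with nothing added, 0.4 kcal/mol with the median added (24.3 kcal/mol against 24.7 kcal/mol); the second is within the allowance. This step belongs to the 138 steps counted.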